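What happens to the bonds when this nitrile sulfide meets this alkyne, and how far does the barrier depend on the calculation behind it?

Take the structures as drawn, with the reacting atoms labelled: `O=C(C(F)(F)F)[C:3]#[N+:8][S-:4].CC[C:1]#[C:7]C(=O)OC>>CC[c:1]1[c:3](C(=O)C(F)(F)F)[n:8][s:4][c:7]1C(=O)OC`. The step drawn here, read from left to right, is a 1,3-dipolar cycloaddition of a nitrile sulfide to an alkyne.

Now look at the groups on the reacting atoms. In the nitrile sulfide, the reacting atoms form a chain: C3, N8, S4. C3 is triple-bonded to N8 and carries a trifluoroacetyl group, a carbonyl carbon with a trifluoromethyl group on it. N8 bears a formal positive charge and is singly bonded to S4, which bears a formal negative charge and ends the chain. In the alkyne, the reacting atoms are C1 and C7, joined by a triple bond. C1 carries an ethyl group, and C7 carries a methyl ester group through its carbonyl carbon.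

Two bonds must form, and the labels say which end meets which. C3-C1 forms, joining the carbon of the nitrile sulfide to the alkyne carbon with the ethyl group. S4-C7 forms, joining the sulfur to the alkyne carbon with the ester group. C3-N8 and C1-C7 are both triple in the reactants, and neither is triple in the product. The nitrogen keeps its bond to sulfur. The trifluoroacetyl, ethyl and ester groups stay on their carbons.

The product is a five-membered ring, an isothiazole, with sulfur and nitrogen as neighbours. In it, C3 bears the trifluoroacetyl group, C1 the ethyl group and C7 the ester group, and the formal charges are gone.

Counted from the separated molecules: electronic energies, gas phase, geometries from B3LYP-D3(BJ)/def2-SVP throughout. Between B3LYP-D3(BJ)/def2-SVP and ωB97M-V/def2-TZVP this step's barrier moves by +3.8 kcal/mol: from 3.5 kcal/mol to 7.3 kcal/mol. That move has a median of +3.9 kcal/mol in its class (298 steps computed alike) and runs from +3.2 kcal/mol to +5.3 kcal/mol in eight of ten: this step lies inside that span. The barrier at B3LYP-D3(BJ)/def2-SVP with the class's median added came within 1.4 kcal/mol of the barrier at ωB97M-V/def2-TZVP in eight of ten or more of these steps: allow for as much on a next step of the class. Tried on this step: 7.4 kcal/mol expected, 7.3 kcal/mol found at ωB97M-V/def2-TZVP: off by 0.1 kcal/mol, inside the allowance.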